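Look at `[CH2:1]=C/[N:2]=C\C(N)=O` as it is drawn, and read along the chain with me. At one end stands a primary amide group. Its carbonyl carbon is bonded to an imine carbon, and that carbon is doubly bonded to N2. On the other side N2 carries a vinyl group, and the terminal carbon of that vinyl group is C1, which holds H1. What separates C1 from N2? A single carbon atom, the inner vinyl carbon.

Here is the step with its labels: `NC(=O)/C=[N:2]\C=[CH2:1]>>[H]/[C-:1]=C/[NH+:2]=C\C(N)=O`. What has to change? C1-H1 breaks and N2-H1 forms, and nothing else on the list of bonds is touched. In the product `[H]/[C-:1]=C/[NH+:2]=C\C(N)=O` the drawing puts a formal negative charge on C1 and a formal positive charge on N2, with the amide group left as it was. And the saddle point? There the reacting atoms form a ring of four atoms.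

The saddle point and the minima on both sides of it were optimised at B3LYP-D3(BJ)/def2-SVP, and the other levels are single points on those structures. Before any energy comes, you need the convention: energies are given in electronic energy at B3LYP-D3(BJ)/def2-SVP in the gas phase, unless something else is named, and a barrier is counted from the minimum at the reactant end of the path.

How high is the barrier of this hydrogen shift, and how does the number move from one level to another? Taking the levels in turn, keeping the structures of the saddle point and of the minima on both sides as B3LYP-D3(BJ)/def2-SVP gave them, the barrier in electronic energy above the minimum at the reactant end of the path in the gas phase is 65.7 kcal/mol at B3LYP-D3(BJ)/def2-SVP, 65.5 kcal/mol at B3LYP/def2-SVP, 69.2 kcal/mol at M06-2X/def2-TZVP and 68.7 kcal/mol at ωB97M-V/def2-TZVP.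

What does the hydrogen shift cost between its two minima? At the geometry's own level the calculation finds a 58.4 kcal/mol reaction energy in electronic energy between the minima at the two ends of the path at B3LYP-D3(BJ)/def2-SVP in the gas phase. Next stands a 61.5 kcal/mol reaction energy in electronic energy between the minima at the two ends of the path at M06-2X/def2-TZVP//B3LYP-D3(BJ)/def2-SVP in the gas phase. The remaining triple-zeta level yields a 61.1 kcal/mol reaction energy in electronic energy between the minima at the two ends of the path at ωB97M-V/def2-TZVP//B3LYP-D3(BJ)/def2-SVP in the gas phase.

Now the shifts against the geometry's own level, in that same order. As for the dispersion term, at B3LYP-D3(BJ)/def2-SVP, in electronic energy, the D3(BJ) dispersion term moves the barrier, counted from the minimum at the reactant end of the path, by 0.1 kcal/mol, which counts as about the same. Going from B3LYP-D3(BJ)/def2-SVP to M06-2X/def2-TZVP//B3LYP-D3(BJ)/def2-SVP, in electronic energy in the gas phase, raises the barrier, counted from the minimum at the reactant end of the path, by 3.5 kcal/mol. Going from B3LYP-D3(BJ)/def2-SVP to ωB97M-V/def2-TZVP//B3LYP-D3(BJ)/def2-SVP, in electronic energy in the gas phase, raises the barrier, counted from the minimum at the reactant end of the path, by 3.1 kcal/mol.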